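`Clc1ccccc1C[S@@H+:1][SiH2-:8]>>Clc1ccccc1C[S:1][SiH3:8]`

`Fc1ccc(C[S@H+:1][SiH2-:8])cc1>>Fc1ccc(C[S:1][SiH3:8])cc1`

Read from left to right, both reactions drawn here are of one class: each is a shift of a hydrogen from sulfur to silicon in the Lewis adduct of a silylene with a single thiol molecule, the second half of the insertion into the S-H bond, computed in the gas phase.

Both reactions share one reacting core. In each reactant, S1 is bonded to a methylene carbon, to H1 and to Si8. S1 bears the formal positive charge, and Si8, which carries two further hydrogens, bears the formal negative charge. In the 2-chlorophenyl member and the 4-fluorophenyl member alike, the Si8-H1 bond forms and the S1-H1 bond breaks in the same step. H1 passes from S1 to Si8, while S1 and Si8 are drawn joined by a single bond on both sides of the arrow. The one group that is changed is the halogen-bearing aromatic ring on the methylene carbon. The 2-chlorophenyl member has a chlorine atom on the ring carbon next to the one that bears the methylene carbon. The 4-fluorophenyl member has a fluorine atom on the ring carbon opposite that position. The methylene carbon is the neighbour of S1, the ring is attached to that carbon, and the halogen stands on the ring. Each product is a neutral sulfide: S1 is bonded to the methylene carbon and to Si8, and Si8 carries three hydrogens, the former H1 among them.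

The geometries come from the gas phase for both media; the numbers compared are electronic energies at B3LYP-D3(BJ)/def2-SVP; which barrier is the lower is said only for gaps over 1.0 kcal/mol; the zero of both barriers is the reactant at its lowest located minimum.

In the gas phase one finds a barrier of 17.3 kcal/mol for the 2-chlorophenyl member and of 15.9 kcal/mol for the 4-fluorophenyl member: the two lie 1.4 kcal/mol apart, and the 4-fluorophenyl member has the lower barrier.

The 2-chlorophenyl member's barrier stands at 20.8 kcal/mol and the 4-fluorophenyl member's at 20.2 kcal/mol in a conductor-like polarizable continuum model of acetonitrile: the two lie 0.6 kcal/mol apart, too close to call.

Going from the gas phase to the conductor-like model of acetonitrile, the barrier of the 2-chlorophenyl member moves by +3.5 kcal/mol, that of the 4-fluorophenyl member by +4.3 kcal/mol: the gap (the 4-fluorophenyl member's barrier less the 2-chlorophenyl member's) goes from -1.4 kcal/mol to -0.6 kcal/mol and so moves by 0.8 kcal/mol.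

Over 123 counted pairs, made of 117 reactions of this class, a barrier's move has a median size of 4.0 kcal/mol, a gap's move one of 0.5 kcal/mol, and eight of ten gaps move by no more than 0.9 kcal/mol; 50 of the pairs have a gap that is called in the gas phase: in the conductor-like model of acetonitrile the order is kept in 31 of these, turned round in none and too close to call in 19; the class's count takes in this pair too.

For a further pair of this class, the gap in the gas phase carries over to the conductor-like model of acetonitrile as it is, within 0.9 kcal/mol in eight cases of ten; the barriers themselves move at least twice as far: 4.0 kcal/mol in the median against 0.5 kcal/mol; the 0.9 kcal/mol comes from the spread of the gaps' moves and says nothing of the error of the continuum model.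

The gap of this pair moves by 0.8 kcal/mol, which lies within the 0.9 kcal/mol that covers eight cases of ten; and the order that is called in the gas phase cannot be called in the conductor-like model of acetonitrile.

How often such an estimate holds was counted on some computed cases of the class; for further cases it may hold less often.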